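We begin with the bonds that form and break as this cobalt hydride alkene complex, whose alkene carries a triazolylmethyl group with a methyl ester on the ring, turns into a cobalt alkyl: `[CoH:3]<-1(<-[CH:5](Cn2nnc(c2)C(OC)=O)=[CH2:2]1)(<-[C-]#[O+])(<-[P:1](C)(C)c1ccccc1)<-[C-]#[O+]>>[Co:3](<-[P:1](c1ccccc1)(C)C)(<-[C-]#[O+])(<-[C-]#[O+])[C@H:5](Cn1cc(nn1)C(=O)OC)[CH3:2]`. C2-H3 forms, and Co3-H3 and Co3-C2 pass into an agostic contact. The step is a hydride shift from cobalt to the end carbon of a bound alkene. The ligands of Co3 at the start include dimethylphenylphosphine and two carbon monoxide ligands. A neural network potential named OrbMol v2 yielded the energies and geometries; OrbMol v2 approximates ωB97M-V/def2-TZVPD, and a small network trained at this level on similar steps corrected both geometries and energies. The complex was treated as a singlet at all three points. This is a single step of the cycle, from a complex taken as already formed. We put the forecast on the board next.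

The forecaster was given the drawing, the kind of step, the method and a note on the starting form, but no number. The forecaster read the metal as a saturated centre, roughly a trigonal bipyramid, with H3 and the phosphine on the axis and the alkene and carbonyls in the equatorial plane. It reasoned that the alkene had to turn out of its resting position before H3 could reach C2, at a cost in back-donation from the metal, while the strong donor opposite H3 loosened the hydride bond and helped it migrate. It judged the step mildly uphill, with the lost side-on hold offset by the new carbon-hydrogen bond and a likely agostic contact from the new methyl group at C2. It expected the somewhat crowded branched alkyl at C5 to gain a little metal-carbon strength from the electron-withdrawing triazolylmethyl group. It called the barrier moderate, reasoning that late-metal hydride migration is easy and that the turn added to the cost. It expected a fairly late saddle point that kept strong metal-hydrogen contact, with Co3-H3 stretched only modestly and C2-H3 still long.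

Now we write down what the calculation gives. Barriers count from the starting minimum, in gas-phase electronic energy. The energy profile opens with a climb of 9.3 kcal/mol to the saddle point. One starting conformer lies behind the barrier. The forecast of 12.0 kcal/mol for the barrier proved 2.7 kcal/mol too high. The end lies 1.6 kcal/mol above the start, and that leaves a barrier that comes to 7.7 kcal/mol for the way back. The guess of 3.0 kcal/mol for end minus start lay 1.4 kcal/mol too high. The electronic energies contain no zero-point energy, while a hydrogen moves in this step.

How far has the hydrogen travelled? C2-H3 is 1.66 Å at the saddle point and 1.16 Å at the end. The guess of 1.68 Å for C2-H3 at the saddle proved 0.02 Å too long. Does the metal let go of it? Co3-H3 passes from 1.46 Å at the start to 1.49 Å at the saddle point and to 1.78 Å at the end. On Co3-H3 in the transition structure the forecaster offered 1.53 Å, which is 0.04 Å too long. What happens to the carbon receiving it? Co3-C2 is 2.06 Å at the start, 2.10 Å in the transition state and 2.23 Å at the end. C5-C2 comes to 1.41 Å at the saddle point, against 1.40 Å at the start and 1.50 Å at the end. And the carbon that stays on cobalt? Co3-C5 is 2.06 Å at the saddle and 1.95 Å at the end. How does the phosphine respond? Co3-P1 measures 2.18 Å at the saddle point, against 2.23 Å at the start and 2.17 Å at the end. What does the alkene do on its way? At the start the alkene lies across the line from Co3 to H3, so its turn is part of the climb. At the top of that climb, the angle C5-Co3-H3 measures 89° in the transition state. Where does the phosphine finish? At the start P1 stands opposite H3 on Co3, and at the end it stands beside H3. Though it is not drawn, at the end H3 and C2 are still held by Co3, an agostic contact. One arrangement of the ligands was computed. No other reactive group of the molecule was tried. The drawing fixed which carbon ends on cobalt, and the calculation did not choose it.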